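`O=[c:1]1[o:7][n:6][c:2](-[c:4]2ccc(-c3ncco3)nc2)[o:8]1>>O=[C:1]=[O:7].c1coc(-c2cc[c:4]([N:6]=[C:2]=[O:8])cn2)n1`

`C[Si](C)(C)Oc1cc[c:4](-[c:2]2[n:6][o:7][c:1](=O)[o:8]2)cn1>>C[Si](C)(C)Oc1cc[c:4]([N:6]=[C:2]=[O:8])cn1.O=[C:1]=[O:7]`

Taken from left to right as drawn, the one reaction is a loss of carbon dioxide from a dioxazolone to an isocyanate (the Lossen type) and so is the other.

The oxazol-2-yl member and the trimethylsiloxy member share the same reacting core on the left-hand side: a five-membered dioxazolone ring running C1, O7, N6, C2, O8 and back to C1, with a carbonyl oxygen on C1, and a pyridine ring whose carbon C4 is bonded to C2. The right-hand side of each reaction holds two molecules. One is carbon dioxide, made up of C1, O7 and the carbonyl oxygen. The other is a pyridyl isocyanate, in which C4 carries the chain N6, C2, O8. The right-hand side has one new bond, C4-N6. Three bonds of the left-hand side are gone: C4-C2, N6-O7 and C1-O8. C2-O8 rises to a double bond, and O7-C1 rises to a double bond. The one group that is changed is the substituent on the pyridine ring. In the oxazol-2-yl member it is an oxazole ring, attached through the carbon between its nitrogen and its oxygen; in the trimethylsiloxy member it is a trimethylsilyl group attached through an oxygen atom. On both sides of each reaction, this group sits further off from the atoms whose bonds change: on the pyridine carbon para to C4, next to the pyridine nitrogen.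

What is compared throughout is the electronic reaction energy in the gas phase; either member's reaction energy is a difference between the separate, relaxed molecules of the two sides: right-hand side less left-hand side; two reaction energies within 1.0 kcal/mol of each other are too close to call; otherwise the more negative one is named as the lower; reactants and products keep the structures optimised at B3LYP-D3(BJ)/def2-SVP, at whichever level their energy is computed.

For the reaction energy at B3LYP/def2-SVP the calculation returns -45.5 kcal/mol for the oxazol-2-yl member and -43.0 kcal/mol for the trimethylsiloxy member, so that the oxazol-2-yl member lies 2.5 kcal/mol lower.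

At B3LYP-D3(BJ)/def2-SVP, -42.0 kcal/mol is computed as the reaction energy of the oxazol-2-yl member, -39.5 kcal/mol as that of the trimethylsiloxy member; the two differ by 2.5 kcal/mol, with the oxazol-2-yl member the lower.

Subtracting the oxazol-2-yl member's reaction energy from the trimethylsiloxy member's gives the energy of a formal exchange: the trimethylsiloxy member's reaction forwards, the oxazol-2-yl member's backwards.

As the level changes, the oxazol-2-yl member's reaction energy shifts by +3.5 kcal/mol, the trimethylsiloxy member's by +3.5 kcal/mol: the difference stays at +2.5 kcal/mol, the same to the tenth.

Within the class (269 counted pairs from 190 reactions), by size, reaction energies shift by 3.5 kcal/mol in the median and differences change by 0.1 kcal/mol; eight in ten differences change by no more than 0.3 kcal/mol; 106 pairs can be ranked at B3LYP/def2-SVP, and at B3LYP-D3(BJ)/def2-SVP the ranking is unchanged in 96, reversed in none and lost, as too close, in 10; that count includes this pair.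

On a further pair from this class, no correction is applied: the difference at B3LYP/def2-SVP is taken over at B3LYP-D3(BJ)/def2-SVP, and eight times out of ten that misses by 0.3 kcal/mol or less; in 96 of the 106 ranked pairs the lower member stays the same; single reaction energies are shifted at least twice as much, 3.5 kcal/mol against 0.1 kcal/mol in the median; whether either level is right in itself, these counts do not say.

The rule holds exactly here: the difference is the same to the tenth at both settings; the oxazol-2-yl member stays the lower member, at B3LYP/def2-SVP and at B3LYP-D3(BJ)/def2-SVP.

How often such an estimate holds was counted on some computed cases of the class; for further cases it may hold less often.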